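How high is the barrier of the step below, and how does the quoted number depend on the kind of energy and on where the count starts?

The step is drawn as `O=[N+]([O-])c1cccc([C:6]2=[CH:8][CH:1]=[CH:7][CH2:3][S:4]2)c1>>O=[N+]([O-])c1cccc([C:6](/[CH:8]=[CH:1]\[CH:7]=[CH2:3])=[S:4])c1`. C6 carries an aryl ring with a nitro group at the meta position, and it is bonded to S4 and to C8 within a six-membered ring. S4 links C6 to C3, the one saturated ring carbon, a methylene bonded to C7. The ring as drawn holds double bonds between C6 and C8 and between C7 and C1.

As drawn, from left to right, this step is a six-electron ring opening of a 2H-thiopyran, in which the bond from sulfur to the saturated ring carbon breaks, to an open-chain thiocarbonyl compound with a cis middle double bond.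

In the same step S4-C3 breaks. S4-C6 rises to a double bond, C3-C7 rises to a double bond, C1-C8 rises to a double bond, C7-C1 drops to a single bond and C8-C6 drops to a single bond.

From these structures the forecaster reasoned that the new carbon-sulfur double bond would be weak beside the carbon-carbon double bond it would replace. It expected the opening to be uphill for that reason. The nitroaryl group on C6 should help the open form by conjugation, but the forecaster judged that help too small to turn the step downhill. For the barrier, the forecaster reasoned that the large and polarizable sulfur atom would ease the stretching of the S4-C3 bond. It also expected the nitroaryl group to give slight help to the developing carbon-sulfur double-bond character in the transition state.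

How high is the saddle point? Energies are given in electronic energy at ωB97M-V/def2-TZVP//B3LYP-D3(BJ)/def2-SVP in the gas phase and a barrier is counted from the reactant at its lowest located minimum, unless something else is named. The calculation finds a barrier that comes to 33.7 kcal/mol above the reactant at its lowest located minimum, in electronic energy at ωB97M-V/def2-TZVP//B3LYP-D3(BJ)/def2-SVP in the gas phase. The blind forecast of 27.0 kcal/mol for the barrier in electronic energy above the reactant at its lowest located minimum at ωB97M-V/def2-TZVP//B3LYP-D3(BJ)/def2-SVP in the gas phase lies 6.7 kcal/mol under the calculated value.

The next question is what happens to this number on going from the bare electronic energy to the other kinds of energy. Zero-point energy is the vibrational energy that a molecule keeps even at absolute zero, and a bare electronic energy leaves it out. With zero-point energy included, the saddle point stands at a barrier that comes to 32.4 kcal/mol above the reactant at its lowest located minimum, in electronic energy with zero-point energy at ωB97M-V/def2-TZVP//B3LYP-D3(BJ)/def2-SVP in the gas phase. Enthalpy comes next, with a barrier that comes to 32.4 kcal/mol above the reactant at its lowest located minimum, in enthalpy at ωB97M-V/def2-TZVP//B3LYP-D3(BJ)/def2-SVP in the gas phase. For free energy the calculation has a barrier that comes to 32.2 kcal/mol above the reactant at its lowest located minimum, in free energy (harmonic, 1 atm) at ωB97M-V/def2-TZVP//B3LYP-D3(BJ)/def2-SVP in the gas phase. Going from electronic energy to free energy (harmonic, 1 atm) at B3LYP-D3(BJ)/def2-SVP in the gas phase lowers the barrier, counted from the reactant at its lowest located minimum, by 1.5 kcal/mol. The other standard state gives a barrier that comes to 32.2 kcal/mol above the reactant at its lowest located minimum, in free energy (harmonic, 1 M) at ωB97M-V/def2-TZVP//B3LYP-D3(BJ)/def2-SVP in the gas phase. The treatment of the low modes brings a barrier that comes to 32.3 kcal/mol above the reactant at its lowest located minimum, in free energy (low modes after Grimme, 1 atm) at ωB97M-V/def2-TZVP//B3LYP-D3(BJ)/def2-SVP in the gas phase, and its counterpart in the other standard state is a barrier that comes to 32.3 kcal/mol above the reactant at its lowest located minimum, in free energy (low modes after Grimme, 1 M) at ωB97M-V/def2-TZVP//B3LYP-D3(BJ)/def2-SVP in the gas phase.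

The remaining question is where the count begins. The minimum at the reactant end of the path is a starting point of its own, and from there the computed saddle point shows a barrier that comes to 33.7 kcal/mol above the minimum at the reactant end of the path, in electronic energy at ωB97M-V/def2-TZVP//B3LYP-D3(BJ)/def2-SVP in the gas phase.

What remains is where the step leads. The step ends with a 21.1 kcal/mol reaction energy between the reactant and the product, each at its lowest located minimum, in electronic energy at ωB97M-V/def2-TZVP//B3LYP-D3(BJ)/def2-SVP in the gas phase. The blind forecast of 11.0 kcal/mol for the reaction energy in electronic energy between the reactant and the product, each at its lowest located minimum at ωB97M-V/def2-TZVP//B3LYP-D3(BJ)/def2-SVP in the gas phase lies 10.1 kcal/mol under the calculated value. The path shows a 26.4 kcal/mol reaction energy between the minima at the two ends of the path, in electronic energy at ωB97M-V/def2-TZVP//B3LYP-D3(BJ)/def2-SVP in the gas phase. The geometry method yields a 21.4 kcal/mol reaction energy between the minima at the two ends of the path, in electronic energy at B3LYP-D3(BJ)/def2-SVP in the gas phase.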